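In `[NH:3]=[CH2:5].O=[C:8](O)[OH:6]>>O=[C:8](O)[NH:3][CH2:5][OH:6]`, N3-C8 forms, C5-O6 forms, C8-O6 breaks and C5-N3 drops to a single bond. In this step, as in every member of its class, a carbon-nitrogen bond forms, a carbon-oxygen bond forms, a carbon-oxygen bond breaks and a carbon-nitrogen double bond becomes a single bond; the members are steps that start from two molecules, all from a public data set and recomputed here. In the steps of one class the same bonds change and the same ones share an atom; the members have at most 10 non-hydrogen atoms.

What are the two molecules? `[CH2:5]=[NH:3]` is methanimine: C5 is a methylene end, doubly bonded to N3, and N3 bears one hydrogen. `O=[C:8](O)[OH:6]` is carbonic acid: C8 carries a doubly bonded oxygen and two hydroxyl groups, and O6 is the oxygen of one of these hydroxyl groups.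

What happens between them? N3-C8 forms at the carbon of the acid. C8-O6 breaks, and the hydroxyl group of O6 passes to the methylene end, where C5-O6 forms. C5-N3 drops to a single bond.

What do the reacting atoms make at the saddle point? In the calculation they form a ring of four atoms there, running N3, C8, O6, C5 and back to N3.

What is new in the product? `O=[C:8](O)[NH:3][CH2:5][OH:6]` is a carbamic acid with a hydroxymethyl group on nitrogen. N3 now bears C8, C5 and one hydrogen; C5 bears O6 and two hydrogens; C8 bears N3 in place of O6.

Barriers from the separated molecules, in electronic energy, in the gas phase, on geometries optimised at B3LYP-D3(BJ)/def2-SVP. This step's barrier is 50.5 kcal/mol at M06-2X/def2-TZVP and 48.4 kcal/mol at ωB97M-V/def2-TZVP: it moves by -2.1 kcal/mol. Its class, 70 steps computed alike, has a median of -2.6 kcal/mol for that change, with eight of ten from -3.7 kcal/mol to -1.7 kcal/mol: this step lies inside that span. For a next step computed alike expect the barrier at ωB97M-V/def2-TZVP within 1.1 kcal/mol of its barrier at M06-2X/def2-TZVP plus the class's median: the sum lay that near in eight of ten or more of the steps counted. This step's own barriers, 50.5 kcal/mol at M06-2X/def2-TZVP and 48.4 kcal/mol at ωB97M-V/def2-TZVP, differ by 2.1 kcal/mol; adding the median gives 47.9 kcal/mol and leaves 0.5 kcal/mol: within the allowance. This step is itself among the 70 steps counted.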